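The structures as drawn say where these two reactions differ and where they do not. The nitrile oxide `[O-:9][N+:6]#[C:4]Br` is the same in both, and it carries bromine on C4, with N6 and O9 beyond it. The phenyl member is drawn in full as `Br[C:4]#[N+:6][O-:9].C[C:5](C)=[CH:2]c1ccccc1>>C[C:5]1(C)[C:4](Br)=[N:6][O:9][C@H:2]1c1ccccc1`. The formyl member has the same partner and the alkene `C[C:5](C)=[CH:2]C=O`. In both alkenes C5 carries two methyl groups. C2 carries one hydrogen and the group that varies: a phenyl ring in `C[C:5](C)=[CH:2]c1ccccc1`, a formyl group in `C[C:5](C)=[CH:2]C=O`. Two new bonds must form, C4-C5 and O9-C2, and C5-C2 drops to a single bond while C4-N6 drops from a triple to a double bond. The product holds a five-membered ring. The varied group stands directly on C2, an atom that gains a bond, and one atom away from C5, the other alkene carbon that gains one.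

The forecaster reasoned that the nitrile oxide would be an electron-poor dipole that would react best with an alkene able to donate into it. The ring and the two methyl groups should enrich the double bond of the phenyl alkene. The forecaster expected a further gain from dispersion contact between the ring face and the approaching dipole. The formyl group should pull density out of its double bond and should make a poor partner for the dipole. The forecaster thought that the formyl alkene would lose conjugation on the way to the transition state. The forecaster concluded that the phenyl member would have the clearly lower barrier and guessed a size for the gap.

For the energies that now enter, energies are given in electronic energy at ωB97M-V/def2-TZVP//B3LYP-D3(BJ)/def2-SVP in the gas phase, unless something else is named, and a barrier is counted from the separated molecules. The blind forecast that the phenyl member would have the lower barrier does not hold: the barrier in electronic energy above the separated molecules at ωB97M-V/def2-TZVP//B3LYP-D3(BJ)/def2-SVP in the gas phase for the phenyl member, 12.7 kcal/mol, is higher than that for the formyl member, 11.5 kcal/mol. On the size of the separation, the blind forecast of 2.5 kcal/mol for the gap by which the phenyl member would lie below the other, both barriers taken in electronic energy above the separated molecules at ωB97M-V/def2-TZVP//B3LYP-D3(BJ)/def2-SVP in the gas phase, came out 3.7 kcal/mol too large. The barrier in electronic energy above the separated molecules at ωB97M-V/def2-TZVP//B3LYP-D3(BJ)/def2-SVP in the gas phase of the phenyl member lies 1.2 kcal/mol above that of the formyl member. With the functional used for the geometries, the barrier in electronic energy above the separated molecules at B3LYP-D3(BJ)/def2-SVP in the gas phase for the formyl member, 6.2 kcal/mol, and that for the phenyl member, 6.7 kcal/mol, are about the same.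

At the transition state of each member the reacting atoms form a ring of five atoms. The bond to ask about at this point is O9-C2, on the carbon that carries the varied group. O9-C2 at the transition state of the formyl member, 2.40 Å, is shorter than that bond at the transition state of the phenyl member, 2.46 Å. The other new bond is C4-C5, at the carbon with the two methyl groups. C4-C5 at the transition state of the formyl member, 2.21 Å, is shorter than that bond at the transition state of the phenyl member, 2.28 Å. Next comes the progress of these two bonds, and here bond orders are Wiberg bond orders in the IAO basis, at B3LYP-D3(BJ)/def2-SVP. The two members are about the same in the share of its change in bond order that C4-C5 has made and the share of its change in bond order that O9-C2 has made, all at the transition state. As for the place of the saddle point on the path, the transition state is early in both members. At the far end of the step stands the ring product of each member, and the reaction energy in electronic energy between the separate, relaxed molecules of the two sides at ωB97M-V/def2-TZVP//B3LYP-D3(BJ)/def2-SVP in the gas phase for the phenyl member, -58.5 kcal/mol, is lower than that for the formyl member, -53.5 kcal/mol.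

Does the C4-C5 distance at the transition state go along with the barrier in this pair?

In this pair the lower barrier in electronic energy above the separated molecules at ωB97M-V/def2-TZVP//B3LYP-D3(BJ)/def2-SVP in the gas phase goes with the shorter C4-C5 distance at the transition state.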